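Exam question: for the reaction `CO[C:6]1=[CH:5][C@H:7](c2ccccc2)[S:8](=O)(=O)[CH2:3]1>>CO[C:6](/[CH:5]=[CH:7]/c1ccccc1)=[CH2:3].O=[S:8]=O`, trace the path from the reactant end to the product end, and state where the transition state lies and how high the barrier stands.

Answer. The reactant `CO[C:6]1=[CH:5][C@H:7](c2ccccc2)[S:8](=O)(=O)[CH2:3]1` is a five-membered ring with one sulfur atom and four carbon atoms. S8 carries two oxygen atoms as a sulfonyl group and is bonded to two ring carbons, C3 and C7. C7 bears a phenyl group and one hydrogen, and it is a stereocentre. C3 is a methylene group. C6 bears the methoxy group and sits next to C3; it is joined by the ring double bond to C5, which carries one hydrogen and links C6 to C7. The carbons therefore form a chain C3, C6, C5, C7, with S8 bonded to both of its ends.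

Comparing the two sides of the arrow, two bonds break, C7-S8 and C3-S8, and S8 leaves with its two oxygen atoms as `O=S=O`. The four carbons stay bonded in a chain and appear in `[CH2:3]=[C:6](/[CH:5]=[CH:7]/c1ccccc1)OC`. In that drawn product C5-C6 drops to a single bond, while C7-C5 rises to a double bond and C6-C3 rises to a double bond. The phenyl group stays on C7 and the methoxy group on C6. The step drawn here, read from left to right, is a cheletropic loss of sulfur dioxide from a 3-sulfolene to a diene.

Now the path. Barriers are counted from the minimum at the reactant end of the path; unless something else is named they are given in electronic energy, in the gas phase, at B3LYP-D3(BJ)/def2-SVP. Each changing bond comes with a length and a bond order, and charges are IAO charges and bond orders are Wiberg bond orders in the IAO basis. The path has a single stage.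

The atom to watch is S8, with its bonds to C7 and C3. 26% into the stretch of the path in which the bonds change, the electronic energy at B3LYP-D3(BJ)/def2-SVP in the gas phase stands at 9.4 kcal/mol above the minimum at the reactant end of the path; C7-S8 is 2.12 Å long (bond order 0.52), C3-S8 is 1.90 Å long (0.68).

Where does the transition state lie? The transition state lies at 51% of the stretch of the path in which the bonds change. Judged by how far the bond changes have come, the transition state is central.

How high does it stand? The calculation gives a barrier of 12.9 kcal/mol in electronic energy above the minimum at the reactant end of the path at B3LYP-D3(BJ)/def2-SVP in the gas phase. The same transition state carries a barrier of 25.5 kcal/mol in electronic energy above the minimum at the reactant end of the path at ωB97M-V/def2-TZVP//B3LYP-D3(BJ)/def2-SVP in the gas phase.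

What are the lengths and bond orders of C7-S8 and C3-S8 at the transition state? 51% into the stretch of the path in which the bonds change, the electronic energy at B3LYP-D3(BJ)/def2-SVP in the gas phase stands at 12.9 kcal/mol above the minimum at the reactant end of the path; C7-S8 is 2.40 Å long (bond order 0.29), C3-S8 is 2.04 Å long (0.53).

Then S8 is the atom to look at again, with C3 and C7 as its two neighbours. 99% into that stretch the energy stands at 2.3 kcal/mol; C7-S8 is 2.81 Å long (bond order 0.04), C3-S8 is 2.63 Å long (0.13). At 99% of that stretch the path is not yet at its end: the energy there lies 9.5 kcal/mol above the minimum at the product end of the path. The step comes with a reaction energy of -7.2 kcal/mol in electronic energy between the minima at the two ends of the path at B3LYP-D3(BJ)/def2-SVP in the gas phase. With the geometries unchanged, a better level, ωB97M-V/def2-TZVP, gives this step a reaction energy of +6.3 kcal/mol. In electronic energy the step is therefore uphill, not downhill.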